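Which bonds have to be made and broken in `N#CC[C@H:5]1[CH2:9][C:3](=O)[CH2:1]1>>N#CC[CH:5]=[CH2:1].O=[C:3]=[CH2:9]`? Read the labels with me. C9-C5 breaks and C1-C3 breaks. C9-C3 rises to a double bond, and C5-C1 rises to a double bond. Notice that no bond forms between atoms that stand apart in the reactant.

What are you starting from? The reactant `N#CC[CH:5]1[CH2:9][C:3](=O)[CH2:1]1` is a ketone built on a four-membered ring. Walk round that ring and you meet C3, which carries the carbonyl oxygen, then C9, a methylene carbon, then C5, then C1, a second methylene carbon, and so back to C3. C5 is the one ring carbon with a substituent: it carries a methylene group that ends in the cyano group.

What do the two breaking bonds do to the ring? C9-C5 and C1-C3 share no atom. Cut both and the ring opens into two fragments of two ring carbons each.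

What does each fragment become? One holds C3 and C9, with the oxygen still on C3. That is ketene, `[CH2:9]=[C:3]=O`, in which C3 is doubly bonded to the oxygen and to C9. The other holds C5 and C1, and the side chain stays on C5. That is `C=CCC#N`, with a carbon-carbon double bond at the end of the chain.

Does any hydrogen move? No: C1 and C9 keep two hydrogens each, and C5 keeps its one. The cyano group and the methylene group that links it to C5 take no part in any bond change as drawn. Is anything charged? Every species as drawn is neutral. So one molecule goes in and two come out.

How high is the barrier to this cleavage?

Each number in a solvent rests on single points at the gas-phase geometries, in electronic energy at B3LYP-D3(BJ)/def2-SVP, and is set against the gas phase; the barrier is counted from the minimum at the reactant end of the path; up to 0.5 kcal/mol counts as about the same. The calculation finds a barrier of 53.5 kcal/mol in the gas phase. In acetonitrile the conductor-like model lowers the barrier by 1.8 kcal/mol and SMD lowers it by 1.1 kcal/mol. In toluene the conductor-like model lowers the barrier by 0.9 kcal/mol and SMD raises it by 0.2 kcal/mol: the second counts as about the same as in the gas phase. In the conductor-like model the barrier comes out 0.9 kcal/mol lower in acetonitrile than in toluene. Charges are IAO charges. The labelled atoms are the ring carbons as drawn, with C3 the carbonyl carbon, C5 the carbon bearing the side chain, and C1 and C9 the methylene carbons; at them C9-C5 and C1-C3 break, and C9-C3 and C5-C1 each rise to a double bond. The labelled atoms bear about as much charge, whatever its sign, at the transition state as at the reactant end of the path: within 0.10 e. Of every 100 of the 8,461 steps computed alike whose labelled atoms bear about as much charge, signs aside, at the transition state, within 0.10 e, acetonitrile in the conductor-like model lowers the barrier in 54, leaves it about the same in 33 and raises it in 13: this step is one of the 54 with the lower barrier; in SMD acetonitrile lowers this step's barrier.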